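Notes to self on `C/[CH:1]=[CH:5]\C/[CH:9]=[CH:3]\[NH2:6]>>[H]/[N:6]=[CH:3]/[CH:9]1C[CH:5]1[CH2:1]C`. Start from the drawing. The reactant `C/[CH:1]=[CH:5]\C/[CH:9]=[CH:3]\[NH2:6]` is an open chain with two carbon-carbon double bonds held apart by one methylene group. C1 carries a methyl group and is double-bonded to C5. C5 is attached to the methylene, and the methylene is attached to C9. C9 is double-bonded to C3, and C3 carries the amino nitrogen N6, which holds H6.

Now the product `[H]/[N:6]=[CH:3]/[CH:9]1C[CH:5]1[CH2:1]C`. H6 has left nitrogen and sits on C1: N6-H6 breaks and C1-H6 forms. C9-C5 forms. C5 and C9 were already bridged by the methylene, so the new bond closes a three-membered carbon ring. N6-C3 rises to a double bond, C3-C9 drops to a single bond, and C5-C1 drops to a single bond. The methyl-bearing C1 ends up as part of an ethyl group on the new ring, and the imine carbon C3 hangs off the other ring carbon, C9.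

At the saddle point the reacting atoms C1, C5, C9, C3, N6 and H6 form a ring of six atoms. The saddle point and the minima on both sides were optimised at B3LYP-D3(BJ)/def2-SVP; the other levels are single points on those geometries.

Questions to keep open. How high is the barrier for this step? How much does that number move when the level changes while the geometries stay as they are? Which way does each change go?

Convention before any energy: barriers are counted from the minimum at the reactant end of the path; unless something else is named they are given in electronic energy, in the gas phase, at B3LYP-D3(BJ)/def2-SVP.

Shifts come next, one level at a time. Taking the dispersion term off, going from B3LYP-D3(BJ)/def2-SVP to B3LYP/def2-SVP//B3LYP-D3(BJ)/def2-SVP, in electronic energy in the gas phase, moves the barrier, counted from the minimum at the reactant end of the path, by 0.9 kcal/mol, which counts as about the same. For the next level, the calculation gives that going from B3LYP-D3(BJ)/def2-SVP to M06-2X/def2-TZVP//B3LYP-D3(BJ)/def2-SVP, in electronic energy in the gas phase, raises the barrier, counted from the minimum at the reactant end of the path, by 3.6 kcal/mol. For the remaining level, the calculation gives that going from B3LYP-D3(BJ)/def2-SVP to ωB97M-V/def2-TZVP//B3LYP-D3(BJ)/def2-SVP, in electronic energy in the gas phase, raises the barrier, counted from the minimum at the reactant end of the path, by 4.3 kcal/mol.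

Now the barriers themselves, same order of levels. The calculation gives that, with the saddle point and the minima on both sides kept as optimised at B3LYP-D3(BJ)/def2-SVP, the barrier in electronic energy above the minimum at the reactant end of the path in the gas phase comes to 34.4 kcal/mol at B3LYP-D3(BJ)/def2-SVP, 35.3 kcal/mol at B3LYP/def2-SVP, 38.0 kcal/mol at M06-2X/def2-TZVP and 38.7 kcal/mol at ωB97M-V/def2-TZVP.

How does the product end of the path sit relative to the reactant end? At the geometry's own level the calculation gives a 6.0 kcal/mol reaction energy in electronic energy between the minima at the two ends of the path at B3LYP-D3(BJ)/def2-SVP in the gas phase. Next, the calculation gives a 6.1 kcal/mol reaction energy in electronic energy between the minima at the two ends of the path at B3LYP/def2-SVP//B3LYP-D3(BJ)/def2-SVP in the gas phase. Then the calculation gives a 3.1 kcal/mol reaction energy in electronic energy between the minima at the two ends of the path at M06-2X/def2-TZVP//B3LYP-D3(BJ)/def2-SVP in the gas phase. To close the set, the calculation gives a 4.0 kcal/mol reaction energy in electronic energy between the minima at the two ends of the path at ωB97M-V/def2-TZVP//B3LYP-D3(BJ)/def2-SVP in the gas phase.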